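Put both drawings on the board and read them with me. The first reaction is `O=[C:5]1O[CH2:2][CH:6](O)[O:8]1>>O[CH:6]=[O:8].O=[C:5]1O[CH2:2]1`. The second reaction is `[H]/N=C(\C#N)[O:4][CH2:9][CH3:7]>>[H]/N=C(\C#N)[O+:4]=[CH-:9].[CH4:7]`.

What goes in on the first reaction's side? A five-membered ring, a cyclic carbonate that bears a hydroxy group. Walk around the ring and you meet C5, which carries the carbonyl oxygen, then an unlabelled ring oxygen, then the methylene carbon C2, then C6, which carries the hydroxy group and a hydrogen, then O8, which is bonded back to C5. You will find the hydrogens of this molecule on C2, on C6 and on the hydroxy oxygen; C5 has none.

Now the changes. C6-C2 breaks and C5-O8 breaks, which takes the ring apart in two places. C2-C5 forms, a new carbon-carbon bond, and with the unlabelled ring oxygen it closes a three-membered ring. C6-O8 rises to a double bond. Follow the atoms one at a time. C2 starts bonded to the ring oxygen and to C6, and it finishes bonded to the ring oxygen and to C5. O8 starts bonded to C5 and to C6, and it finishes on C6 alone, with a double bond. At the end stand formic acid, built from C6, O8 and the hydroxy group, and a three-membered lactone, built from C5, C2 and the unlabelled ring oxygen, with the carbonyl oxygen still on C5. The hydrogens ride along in this drawing: every bond to hydrogen stays where it was. Those four reacting atoms, C2, C5, C6 and O8, form a ring of four atoms at the saddle point.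

Each barrier is counted from the minimum at the reactant end of the path; all stand at ωB97M-V/def2-TZVP on geometries from B3LYP-D3(BJ)/def2-SVP in the gas phase. Zero-point and thermal terms come from a frequency calculation at B3LYP-D3(BJ)/def2-SVP, at 298.15 K. For the first reaction, in kcal/mol: 96.4 in electronic energy, 92.5 with zero-point energy, 92.9 as an enthalpy, 92.3 as a free energy (harmonic, 1 atm), 92.3 as a free energy (low modes after Grimme, 1 M).

And what goes in on the second reaction's side? An open chain, with a ring nowhere in the drawing. One central carbon bears a cyano group, a double bond to a nitrogen that carries a hydrogen, and the oxygen O4, and O4 holds an ethyl group. That ethyl group consists of C9, which is joined to O4 and carries H9 and one further hydrogen, and C7, the methyl carbon at the end of the chain. You will find the hydrogens of this molecule on the nitrogen, on C9 and on C7.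

Here C9-H9 breaks and C7-H9 forms, which carries H9 from C9 over to C7. C7-C9 breaks as well. C9-O4 rises to a double bond, and the drawing writes that bond with a plus charge on O4 and a minus charge on C9. Follow C9: it starts with O4, C7, H9 and one further hydrogen around it, and it finishes with O4 and that one hydrogen. C7 trades its bond to C9 for a bond to H9. The cyano group and the nitrogen with its hydrogen stand outside all of these changes. At the end you have methane, made of C7, its three hydrogens and H9, and a fragment that keeps the cyano group, the nitrogen and O4 and now ends in C9. Of the named atoms O4, C7, C9 and H9, three form a ring at the saddle point, and a bond that changes lies outside it.

The barrier of the second reaction, kind by kind, in kcal/mol: 95.8 (electronic energy), 90.3 (with zero-point energy), 90.7 (enthalpy), 89.6 (free energy, harmonic, 1 atm), 89.8 (free energy, low modes after Grimme, 1 M). From 1 atm to 1 M neither free-energy barrier moves: in each reaction one species becomes one saddle point. The low modes' treatment after Grimme moves the first reaction's barrier by 0.0 and the second's by +0.2 kcal/mol in the last step, apart from the standard state.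

Now lay the two drawings next to each other. Each reaction breaks a carbon-carbon bond, and each turns a carbon-oxygen single bond into a double bond. The new bond is another matter: in the first reaction it joins carbon to carbon, in the second reaction carbon to hydrogen. The first reaction takes a ring apart and closes a smaller one, while the second reaction runs from an open chain to methane and an open fragment. The atoms on hand differ too: the first reaction holds carbon, oxygen and hydrogen alone, and the second reaction adds nitrogen, in its imine and in its cyano group. Across the two drawings, in the second reaction a hydrogen is among the atoms whose bonds form or break, in the first reaction none is; both start from one molecule and end as more than one; the two are paired because their electronic barriers lie within 5.0 kcal/mol, their heavy atoms within three, they share no molecule and are not of one class. In electronic energy the two barriers lie within 1.0 kcal/mol of each other; in free energy (low modes after Grimme, 1 M) the first reaction's is the higher by 2.5 kcal/mol. Step by step, the first reaction's barrier less the second's changes by +1.6 with zero-point energy, by 0.0 on the way to enthalpy, by +0.5 on the way to free energy and by -0.2 kcal/mol in the last step: together +1.9 kcal/mol, from +0.6 kcal/mol in electronic energy to +2.5 kcal/mol in free energy (low modes after Grimme, 1 M); a plus raises the first reaction's barrier against the second's. Of the four steps zero-point energy moves the gap most; in 81 of every 100 pairs of this kind (a hydrogen at the changing bonds in one reaction alone; both from one molecule to more than one) chosen as this one is, computed alike, in which one step leads at all, the same step leads. Adding zero-point energy moves the second reaction's barrier by -5.5 and the first reaction's by -3.9 kcal/mol: the second reaction's step is the lower.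

Look once more at the second drawing: C9-H9 breaks there, and it sits on the carbon of the ethyl group that is joined to O4. As drawn, the first reaction starts with four bonds to hydrogen, the second with six. Above 2,500 cm-1 the first reaction has four modes in the reactant and four at the saddle point, the second six and five; in both the first count equals the number of bonds to hydrogen atoms; the second reaction has one such mode fewer at its saddle point and one bond to hydrogen that breaks, C9-H9; the first reaction has none fewer and none that breaks. The modes above 2,500 cm-1 move the first reaction's barrier by +0.1 and the second's by -4.3 kcal/mol: the second reaction's part is the lower; all other modes together move the first's by -4.0 and the second's by -1.2 kcal/mol. The zero-point step is the lower where a hydrogen is among the atoms whose bonds form or break, as in 82 of 100 pairs of this kind; here every pair of the kind is counted, whichever step leads, and only the two zero-point steps are compared. Stretches of bonds to hydrogen make up the modes above 2,500 cm-1; the second reaction's saddle point has one such stretch fewer than the reactant, that of the bond to hydrogen that breaks, and that stretch's zero-point energy comes off the barrier; of the gap of 4.4 kcal/mol that the modes above 2,500 cm-1 put between the two zero-point steps, all other modes together close 2.8 kcal/mol again.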